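`CO[B:6](OC)[CH2:8]/[CH:4]=[CH:2]\C.FC(F)(F)[CH:1]=[O:9]`

The ring in which the bonds change at the saddle point has six atoms, B6, C8, C4, C2, C1 and O9, and they come from the two reactants of `CO[B:6](OC)[CH2:8]/[CH:4]=[CH:2]\C.FC(F)(F)[CH:1]=[O:9]>>CO[B:6](OC)[O:9][C@@H:1](C(F)(F)F)[C@@H:2](C)[CH:4]=[CH2:8]`. In the boron compound on the left, B6 carries two methoxy groups and the methylene carbon C8. C8 is joined to C4, C4 is doubly bonded to C2, and C2 bears a methyl group, cis to C8 across that double bond as drawn. In the aldehyde beside it, C1 carries a hydrogen, a trifluoromethyl group and a double bond to O9. On the right of the arrow the connections are different. O9 is bonded to B6, which now holds three oxygens and no carbon. C1 is bonded to C2, and C8 has become the terminal methylene of a vinyl group on C2. The carbon that held boron is therefore a different carbon from the one that takes up the new carbon-carbon link: boron leaves C8, while C1 attaches at C2, the opposite end of the three-carbon chain. Walking round the ring from B6 through C8, C4, C2 and C1 to O9 and back to B6 passes six links, and each of the six changes in the same step. The ring at the transition state is a chair. C1 and C2 each carry four different groups in the product, which is drawn with one defined configuration at each of these two stereocentres.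

Energies are electronic, at B3LYP-D3(BJ)/def2-SVP; the barrier is counted from the complex of the two partners; each number in a solvent rests on single points at the gas-phase geometries and is set against the gas phase; 0.5 kcal/mol or less counts as about the same. In the calculation, this step has a barrier of 8.7 kcal/mol in the gas phase. The conductor-like model lowers the barrier by 0.6 kcal/mol in acetonitrile and lowers it by 0.3 kcal/mol in toluene: the second counts as about the same as in the gas phase. B6 keeps both of its methoxy groups through the step, and the trifluoromethyl group stays on C1. SMD lowers the barrier by 0.3 kcal/mol in acetonitrile and raises it by 0.1 kcal/mol in toluene: both count as about the same as in the gas phase. The methyl group stays on C2 through the step, and in the product C2 is bonded to C1 and C4. For each solvent the two continuum models, the conductor-like one and SMD, give barriers within 0.5 kcal/mol of each other. By charge is meant the IAO charge. The labelled atoms are the six ring atoms as drawn, B6, C8, C4, C2, C1 and O9: at them C2-C1 and B6-O9 form, C8-B6 breaks, C4-C8 rises to a double bond, and C2-C4 and O9-C1 each drop to a single bond. The labelled atoms bear 0.20 e less charge, whatever its sign, at the transition state than at the reactant end of the path. In every 100 steps computed alike whose labelled atoms bear over 0.10 e less charge, signs aside, at the transition state, acetonitrile in the conductor-like model lowers the barrier in 30, raises it in 35 and leaves it about the same in 35: this step belongs to the 30 with the lower barrier; in SMD acetonitrile leaves this step's barrier about the same.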